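`N#CC[C@@H:9]1[CH:2]=[CH:5][S:3]1`

What sits on the reacting atoms? C9 is a ring carbon with one hydrogen and a cyanomethyl group, and it is the one stereocentre drawn. C2 and C5 carry one hydrogen each and share the double bond of the ring. S3 carries no substituent; it links C5 back to C9. The cyano group stands on a methylene link, so no ring atom bears it directly.

How large is the ring, and where does it lead? The ring holds four atoms, one sulfur and three carbons, and the reaction as drawn is `N#CC[C@@H:9]1[CH:2]=[CH:5][S:3]1>>N#CC/[CH:9]=[CH:2]/[CH:5]=[S:3]`. The right-hand side has no ring: an open chain runs from the methylene link through C9, C2 and C5 to S3.

Which bonds change? One bond breaks, S3-C9, and no bond forms between atoms that were apart. The remaining changes are changes of order along the same skeleton: S3-C5 rises to a double bond, C2-C9 rises to a double bond, and C5-C2 drops to a single bond. The one double bond of the ring thus gives way to two double bonds with C5-C2 between them, and the chain ends at sulfur.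

What becomes of C9 and S3? On the right-hand side C9 is a doubly bonded carbon with one hydrogen and the cyanomethyl group, and its stereocentre is gone. The C2-C9 double bond is drawn trans. S3 goes from a ring atom with two single bonds to a chain end with one double bond. The cyano group and its methylene link keep their bonds throughout.

How high is the saddle point between these two structures? No structure was relaxed in a solvent: each number there rests on single points at the gas-phase geometries and is set against the gas phase; energies are electronic, at B3LYP-D3(BJ)/def2-SVP, the barrier counted from the minimum at the reactant end of the path; 0.5 kcal/mol or less counts as about the same. The calculation finds a barrier of 22.4 kcal/mol in the gas phase for this ring opening.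

The conductor-like model lowers the barrier by 0.1 kcal/mol in acetonitrile and leaves it unchanged to the tenth of a kcal/mol in toluene: both count as about the same as in the gas phase. SMD lowers the barrier by 0.6 kcal/mol in acetonitrile and lowers it by 0.5 kcal/mol in toluene: the second counts as about the same as in the gas phase. Which of the two continuum models is used, the conductor-like one or SMD, moves the barrier by no more than 0.5 kcal/mol for either solvent.

Charges are IAO charges. The labelled atoms are the ring atoms S3, C5, C2 and C9 as drawn: S3-C9 breaks, S3-C5 and C2-C9 each rise to a double bond, and C5-C2 drops to a single bond. Signs aside, the labelled atoms bear 0.16 e less charge at the transition state than at the reactant end of the path. In every 100 steps computed alike whose labelled atoms bear over 0.10 e less charge, signs aside, at the transition state, acetonitrile in the conductor-like model lowers the barrier in 31, raises it in 32 and leaves it about the same in 37: this step belongs to the 37 with about the same barrier; in SMD acetonitrile lowers this step's barrier.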